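`COC(=O)C[N:1]=[N+:5]=[N-:9].CNC(=O)[CH:3]=[CH2:6]>>CNC(=O)[C@@H:3]1[N:9]=[N:5][N:1](CC(=O)OC)[CH2:6]1`

`COC(=O)C[N:1]=[N+:5]=[N-:9].O=C[CH:3]=[CH2:6]>>COC(=O)C[N:1]1[N:5]=[N:9][C@@H:3](C=O)[CH2:6]1`

The pair shown is made of two reactions of a single class: each time, from left to right as drawn, a 1,3-dipolar cycloaddition of an azide to an alkene.

The single change between the two structures is the group on C3: a methylcarbamoyl group in the methylcarbamoyl member, a formyl group in the formyl member. On the left-hand side of each reaction stand two separate molecules. One is the same azide in both members, a chain of N1, N5 and N9, joined through N1 to a methylene carbon that carries the methyl ester group. The other is an alkene with a double bond between C3 and C6, where C6 is the methylene end and C3 holds the changed group. On the right-hand side stands one molecule, built around a five-membered ring of N1, N5, N9, C3 and C6. In both members the right-hand side has two bonds that the left-hand side lacks: the new bonds N1-C6 and N9-C3. C6-C3 drops to a single bond, and N1-N5 drops to a single bond. The formal charges on N5 and N9 are gone. The changed group stands directly on C3, an atom of the new bond N9-C3, on both sides of the reaction: on an alkene carbon at the left, on a ring carbon at the right.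

Neither the kind of energy nor the level changes: each number is an electronic reaction energy at B3LYP-D3(BJ)/def2-SVP; for both members the reaction energy is taken between the separate, relaxed molecules of the two sides, right-hand side less left-hand side; the same structures, those optimised in the gas phase, are used in both media; two reaction energies within 1.0 kcal/mol of each other are too close to call; otherwise the more negative one is named as the lower.

In the gas phase, -33.9 kcal/mol is computed as the reaction energy of the methylcarbamoyl member, -27.8 kcal/mol as that of the formyl member; the two differ by 6.1 kcal/mol, with the methylcarbamoyl member the lower.

In a conductor-like polarizable continuum model of acetonitrile the reaction energy of the methylcarbamoyl member is -30.8 kcal/mol and that of the formyl member -27.1 kcal/mol, so that the methylcarbamoyl member lies 3.7 kcal/mol lower.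

The difference, the formyl member's reaction energy less the methylcarbamoyl member's, is itself a reaction energy: that of a formal exchange, the formyl member's reaction run forwards and the methylcarbamoyl member's run backwards.

On going from the gas phase to the conductor-like model of acetonitrile the reaction energy of the methylcarbamoyl member shifts by +3.1 kcal/mol, the one of the formyl member by +0.7 kcal/mol; with its sign, the difference is +6.1 kcal/mol before and +3.7 kcal/mol after the change, 2.4 kcal/mol apart.

For this class the count runs over 837 pairs, which draw on 758 reactions: this change of medium shifts a reaction energy by 1.0 kcal/mol and the difference within a pair by 0.5 kcal/mol, median sizes; in eight pairs out of ten the difference changes by at most 1.3 kcal/mol; a lower member is named in the gas phase in 574 pairs; in the conductor-like model of acetonitrile that member stays lower in 505, gives way in 8, and the call is too close in 61; this pair was itself counted for the class.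

In the case of one more pair from this class, take the difference in the conductor-like model of acetonitrile to be its value in the gas phase: within 1.3 kcal/mol of that value eight times out of ten; the lower member stays the lower in 505 of 574 pairs that can be ranked; a difference changes by 0.5 kcal/mol in the median, a reaction energy on its own shifts by 1.0 kcal/mol: at least twice as much; agreement between the two settings is counted; the accuracy of the continuum model is a separate matter.

Carried over unchanged, this pair's difference would be off by 2.4 kcal/mol, outside the 1.3 kcal/mol allowed; and the methylcarbamoyl member keeps the lower reaction energy from the gas phase to the conductor-like model of acetonitrile.

How often such an estimate holds was counted on some computed cases of the class; for further cases it may hold less often.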